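How high is the barrier of this step, and what does that number really count?

Begin with what sits on the reacting atoms in `[CH:6]#[N+:7][O-:1].CC(=O)[C:3]1=[CH:5]C(=O)C=CC1=O>>CC(=O)[C@@:3]12C(=O)C=CC(=O)[C@@H:5]1[O:1][N:7]=[CH:6]2`. C3 carries an acetyl group and has a ring carbonyl as its neighbour in the six-membered ring. C5 carries one hydrogen and has the other ring carbonyl as its neighbour. In the small partner, C6 is the terminal carbon with its hydrogen, bonded to N7, and O1 sits on N7 with a negative formal charge. C6-C3 and O1-C5 are the two new bonds, C3-C5 drops to a single bond, and C6-N7 drops from a triple to a double bond. The product holds a five-membered ring of O1, N7, C6, C3 and C5. The step drawn here, read from left to right, is a 1,3-dipolar cycloaddition of a nitrile oxide to an alkene.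

From the structures alone, a forecaster would look at the alkene first. The forecaster reasoned that each end of the C3-C5 double bond was activated by a ring carbonyl and that the acetyl group added to this. It reasoned that the gap to the filled orbitals of the dipole would narrow, so the barrier should sit below that of a plain alkene. It thought the quaternary carbon at C3 and the nearby carbonyl dipoles would raise the barrier slightly. For the reaction energy, the forecaster reasoned that trading pi bonds for sigma bonds should run strongly downhill. It expected the lost conjugation of the alkene and the ring fusion to trim that release.

Before any number, fix the convention: energies are given in electronic energy at ωB97M-V/def2-TZVP//B3LYP-D3(BJ)/def2-SVP in the gas phase and a barrier is counted from the separated molecules, unless something else is named. The calculation finds a barrier of 10.3 kcal/mol at ωB97M-V/def2-TZVP//B3LYP-D3(BJ)/def2-SVP in the gas phase, in electronic energy, above the separated molecules. The blind forecast of 9.0 kcal/mol for the barrier in electronic energy above the separated molecules at ωB97M-V/def2-TZVP//B3LYP-D3(BJ)/def2-SVP in the gas phase came out 1.3 kcal/mol too low, which counts as a hit.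

Now the starting point of the count. The reactant end of the path is a minimum of its own, the complex of the two partners. From there the climb comes out as a barrier of 15.3 kcal/mol at ωB97M-V/def2-TZVP//B3LYP-D3(BJ)/def2-SVP in the gas phase, in electronic energy, above the complex of the two partners. How far apart do the two zeros lie? Counted from the complex of the two partners the barrier in electronic energy at B3LYP-D3(BJ)/def2-SVP in the gas phase is 6.7 kcal/mol higher than counted from the separated molecules. One caution: in a basis of this size each partner borrows the other's basis functions once the two are close, which lowers the complex and the transition state by a few kcal/mol against the separated molecules (basis-set superposition).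

Now keep the geometries and change the method. With the saddle point and the minima on both sides kept as optimised at B3LYP-D3(BJ)/def2-SVP, the barrier in electronic energy above the separated molecules in the gas phase comes to 6.4 kcal/mol at B3LYP-D3(BJ)/def2-SVP, 9.1 kcal/mol at B3LYP-D3(BJ)/def2-TZVP, 13.3 kcal/mol at M06-2X/def2-TZVP, 13.1 kcal/mol at ωB97X-D/def2-TZVP and 10.3 kcal/mol at ωB97M-V/def2-TZVP. Read as shifts, with B3LYP-D3(BJ)/def2-SVP as the reference, B3LYP-D3(BJ)/def2-TZVP//B3LYP-D3(BJ)/def2-SVP gives a barrier, counted from the separated molecules, that is 2.7 kcal/mol higher, in electronic energy in the gas phase. Likewise, with B3LYP-D3(BJ)/def2-SVP as the reference, M06-2X/def2-TZVP//B3LYP-D3(BJ)/def2-SVP gives a barrier, counted from the separated molecules, that is 6.9 kcal/mol higher, in electronic energy in the gas phase. In the same way, with B3LYP-D3(BJ)/def2-SVP as the reference, ωB97X-D/def2-TZVP//B3LYP-D3(BJ)/def2-SVP gives a barrier, counted from the separated molecules, that is 6.7 kcal/mol higher, in electronic energy in the gas phase.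

Last comes the medium. At B3LYP-D3(BJ)/def2-SVP, in electronic energy, a conductor-like polarizable continuum model of toluene in place of the gas phase moves the barrier, counted from the separated molecules, by 0.4 kcal/mol: the two values count as about the same. Next, at B3LYP-D3(BJ)/def2-SVP, in electronic energy, a conductor-like polarizable continuum model of acetonitrile in place of the gas phase moves the barrier, counted from the separated molecules, by 0.7 kcal/mol: the two values count as about the same. Finally, at B3LYP-D3(BJ)/def2-SVP, in electronic energy, the SMD (solvation model based on density) continuum model of acetonitrile in place of the gas phase moves the barrier, counted from the separated molecules, by 0.3 kcal/mol: the two values count as about the same.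

Now to where the step leads. The path has a reaction energy of -35.8 kcal/mol at ωB97M-V/def2-TZVP//B3LYP-D3(BJ)/def2-SVP in the gas phase, in electronic energy, between the minima at the two ends of the path. Its minima also have a reaction energy of -26.6 kcal/mol at B3LYP-D3(BJ)/def2-SVP in the gas phase, in electronic energy, between the minima at the two ends of the path. The two sides have a reaction energy of -40.9 kcal/mol at ωB97M-V/def2-TZVP//B3LYP-D3(BJ)/def2-SVP in the gas phase, in electronic energy, between the separate, relaxed molecules of the two sides. The blind forecast of -35.0 kcal/mol for the reaction energy in electronic energy between the separate, relaxed molecules of the two sides at ωB97M-V/def2-TZVP//B3LYP-D3(BJ)/def2-SVP in the gas phase came out 5.9 kcal/mol too high.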